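`CN(C)[C:5](=[CH2:3])[O:1][CH2:2]/[CH:7]=[CH:9]/[N+](=O)[O-]`

A: The bonds change in a ring of six atoms at the saddle point: O1, C2, C7, C9, C3 and C5, in a chair. The starting molecule is `CN(C)[C:5](=[CH2:3])[O:1][CH2:2]/[CH:7]=[CH:9]/[N+](=O)[O-]`.
B: Walk me round it.
A: C5 carries the dimethylamino group, the methylene C3 and the oxygen O1. O1 is bonded to C2, C2 to C7, and C7 to C9, which bears the nitro group. C3-C9 forms and O1-C2 breaks.
B: And the four bonds between them?
A: C5-O1 rises to a double bond and C3-C5 drops to a single bond. C2-C7 rises to a double bond and C7-C9 drops to a single bond. That leaves `C=C[C@@H](CC(=O)N(C)C)[N+](=O)[O-]`, an amide with a vinyl group on the carbon that holds the nitro group.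
B: At which level were the geometries found?
A: At B3LYP-D3(BJ)/def2-SVP, for the saddle point and for the minima on both sides. All other levels are single points on those structures.
B: Then what I want to know is how high the barrier stands at each level, and by how much each one differs from the geometry's own. Conventions?
A: Throughout, energies are given in electronic energy at B3LYP-D3(BJ)/def2-SVP in the gas phase, unless something else is named, and a barrier is counted from the reactant at its lowest located minimum.
B: Go on with the barriers, then.
A: For this rearrangement, with the saddle point and the minima on both sides kept as optimised at B3LYP-D3(BJ)/def2-SVP, the barrier in electronic energy above the reactant at its lowest located minimum in the gas phase comes to 20.0 kcal/mol at B3LYP-D3(BJ)/def2-SVP, 19.7 kcal/mol at B3LYP-D3(BJ)/def2-TZVP, 21.8 kcal/mol at PBE0-D3(BJ)/def2-TZVP and 25.9 kcal/mol at ωB97X-D/def2-SVP.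
B: What about the reaction energy?
A: The geometry's own level yields a -33.5 kcal/mol reaction energy in electronic energy between the separate, relaxed molecules of the two sides at B3LYP-D3(BJ)/def2-SVP in the gas phase. With the other basis set the calculation has a -32.7 kcal/mol reaction energy in electronic energy between the separate, relaxed molecules of the two sides at B3LYP-D3(BJ)/def2-TZVP//B3LYP-D3(BJ)/def2-SVP in the gas phase. Next stands a -33.3 kcal/mol reaction energy in electronic energy between the separate, relaxed molecules of the two sides at PBE0-D3(BJ)/def2-TZVP//B3LYP-D3(BJ)/def2-SVP in the gas phase. The remaining single point comes out as a -35.6 kcal/mol reaction energy in electronic energy between the separate, relaxed molecules of the two sides at ωB97X-D/def2-SVP//B3LYP-D3(BJ)/def2-SVP in the gas phase.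
B: Now the shifts of the barrier, in the same order of levels.
A: Set against B3LYP-D3(BJ)/def2-SVP, B3LYP-D3(BJ)/def2-TZVP//B3LYP-D3(BJ)/def2-SVP moves the barrier, counted from the reactant at its lowest located minimum, by 0.3 kcal/mol, which counts as about the same, both in electronic energy in the gas phase.
B: And the second?
A: Set against B3LYP-D3(BJ)/def2-SVP, PBE0-D3(BJ)/def2-TZVP//B3LYP-D3(BJ)/def2-SVP raises the barrier, counted from the reactant at its lowest located minimum, by 1.9 kcal/mol, both in electronic energy in the gas phase.
B: The third?
A: Set against B3LYP-D3(BJ)/def2-SVP, ωB97X-D/def2-SVP//B3LYP-D3(BJ)/def2-SVP raises the barrier, counted from the reactant at its lowest located minimum, by 5.9 kcal/mol, both in electronic energy in the gas phase.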